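Student: When somebody quotes "the barrier" for this cycloaddition, which number is meant?

Tutor: Start with the structures. In `C=CC[N+:1](=[CH2:5])[O-:8]` the reacting carbon C5 is a bare methylene end, double-bonded to N1; N1 carries the allyl group and the formally negative O8. In `C[C:7]([N+](=O)[O-])=[CH2:3]` the carbon C7 bears both a methyl and a nitro group, while C3 is an unsubstituted methylene end. C5-C7 forms and O8-C3 forms, closing the ring of `C=CC[N:1]1[CH2:5][C@@:7](C)([N+](=O)[O-])[CH2:3][O:8]1`, in which C7 has four different neighbours.

From the structures alone, the forecaster reasoned that the nitro group should make the alkene a good partner for the nitrone. It expected the two substituents on C7 to hamper the new bond to C5, and it reasoned that this would push the barrier above that of a plain addition to ethylene. For the energy of reaction, the forecaster argued that trading two pi bonds for two sigma bonds should release a great deal of energy.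

Now a convention is needed: barriers are counted from the separated molecules; unless something else is named they are given in electronic energy, in the gas phase, at ωB97M-V/def2-TZVP//B3LYP-D3(BJ)/def2-SVP. For the saddle point, an endo arrangement with five reacting atoms in a ring, the calculation finds a barrier of 4.8 kcal/mol in electronic energy above the separated molecules at ωB97M-V/def2-TZVP//B3LYP-D3(BJ)/def2-SVP in the gas phase. The blind forecast of 14.0 kcal/mol for the barrier in electronic energy above the separated molecules at ωB97M-V/def2-TZVP//B3LYP-D3(BJ)/def2-SVP in the gas phase lies 9.2 kcal/mol over the calculated value. On the product side, the blind forecast of -30.0 kcal/mol for the reaction energy in electronic energy between the separate, relaxed molecules of the two sides at ωB97M-V/def2-TZVP//B3LYP-D3(BJ)/def2-SVP in the gas phase lies 5.5 kcal/mol over the calculated value.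

Next, change the kind of energy. Zero-point energy is the vibrational energy that a molecule keeps even in its lowest state. With it included, the same saddle point shows a barrier of 6.9 kcal/mol in electronic energy with zero-point energy above the separated molecules at ωB97M-V/def2-TZVP//B3LYP-D3(BJ)/def2-SVP in the gas phase. The enthalpy version is a barrier of 6.1 kcal/mol in enthalpy above the separated molecules at ωB97M-V/def2-TZVP//B3LYP-D3(BJ)/def2-SVP in the gas phase. Then comes the free energy, where the computed value is a barrier of 20.9 kcal/mol in free energy (harmonic, 1 atm) above the separated molecules at ωB97M-V/def2-TZVP//B3LYP-D3(BJ)/def2-SVP in the gas phase. Treating the low modes after Grimme leaves a barrier of 20.9 kcal/mol in free energy (low modes after Grimme, 1 atm) above the separated molecules at ωB97M-V/def2-TZVP//B3LYP-D3(BJ)/def2-SVP in the gas phase. Changing the standard state yields a barrier of 19.0 kcal/mol in free energy (harmonic, 1 M) above the separated molecules at ωB97M-V/def2-TZVP//B3LYP-D3(BJ)/def2-SVP in the gas phase.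

Finally, the starting point of the count. The two partners form a complex on the way, and from that zero the optimised structures give a barrier of 12.6 kcal/mol in electronic energy above the complex of the two partners at ωB97M-V/def2-TZVP//B3LYP-D3(BJ)/def2-SVP in the gas phase. In free energy from the same complex one gets a barrier of 15.5 kcal/mol in free energy (harmonic, 1 M) above the complex of the two partners at ωB97M-V/def2-TZVP//B3LYP-D3(BJ)/def2-SVP in the gas phase.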